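Let us take this one slowly, starting from the drawing. You have `[CH3:2][CH2:6][CH2:1][C:5]#[N:9]`, a chain of four carbons that ends in a cyano group. C1 is the methylene carbon next to the cyano carbon C5, C6 is the methylene beyond it, and C2 is the terminal methyl carbon, which carries H2. At the other end sits the nitrogen N9, triply bonded to C5.

What comes out? Two fragments: `[CH2:2]=[CH2:6]` and `[NH:9]=[C:5]=[CH2:1]`. Read the changes off the two sides. N9-H2 forms. C2-H2 breaks. C6-C1 breaks. With that bond gone, the chain is in two fragments. C2-C6 rises to a double bond, C1-C5 rises to a double bond, and the triple bond C5-N9 drops to a double bond. Count the atoms that take part: H2, C2, C6, C1, C5 and N9, so the reacting atoms form a ring of six.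

That leaves you with questions the drawing cannot settle. Does the path have one stage or several? Where on it does the transition state lie? How far has each of the three forming and breaking bonds come at a given point? How high is the barrier?

Two conventions before we walk the path. On energies: unless something else is named, an energy here is an electronic energy at B3LYP-D3(BJ)/def2-SVP in the gas phase, and a barrier is counted from the minimum at the reactant end of the path. On bonding: the bond orders are of Wiberg's kind, in the IAO basis.

Now the shape of the route. The calculation finds that the path has a single stage.

Go to a point in the opening part of the stretch and look at three things: the distance from H2 to the nitrogen, the hold of C2 on that hydrogen, and the carbon-carbon link in the middle of the chain. In the calculation, 25% into the stretch of the path in which the bonds change, the electronic energy at B3LYP-D3(BJ)/def2-SVP in the gas phase stands at 38.4 kcal/mol above the minimum at the reactant end of the path; N9-H2 is 1.77 Å long (bond order 0.07), C2-H2 is 1.11 Å long (0.87), C6-C1 is 1.98 Å long (0.82).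

Where does each of these three bonds pass the middle of its change? For the carbon-carbon bond in the chain, C6-C1 reaches half of its change at 57% of the stretch of the path in which the bonds change. For the two bonds to the hydrogen, C2-H2 reaches half of its change at 60% of that stretch, and N9-H2 reaches half of its change at 61% of that stretch.

And where is the top? According to the calculation, the transition state lies at 64% of that stretch. As for its character, judged by how far the bond changes have come, the transition state is late. How do the two breaking bonds stand there? The calculation finds that C6-C1 and C2-H2 are about equally far along at the transition state.

Now step beyond the top and ask the same things again: who holds H2, and what remains between C6 and C1? In the calculation, 76% into the stretch of the path in which the bonds change, the electronic energy at B3LYP-D3(BJ)/def2-SVP in the gas phase stands at 62.9 kcal/mol above the minimum at the reactant end of the path; N9-H2 is 1.07 Å long (bond order 0.73), C2-H2 is 1.75 Å long (0.13), C6-C1 is 2.44 Å long (0.16).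

That leaves the height. How much does it cost to reach the top? For the path itself the calculation gives a 66.0 kcal/mol barrier in electronic energy above the minimum at the reactant end of the path at B3LYP-D3(BJ)/def2-SVP in the gas phase. Beside it, the second calculation gives a 72.7 kcal/mol barrier in electronic energy above the minimum at the reactant end of the path at ωB97M-V/def2-TZVP//B3LYP-D3(BJ)/def2-SVP in the gas phase.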